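A: The step is `c1ccc(O[C@H:8]2[CH:3]=[N:1][CH2:5]2)cc1>>c1ccc(O/[CH:8]=[CH:3]/[N:1]=[CH2:5])cc1`. C8-C5 breaks, C8-C3 rises to a double bond, N1-C5 rises to a double bond, and C3-N1 drops to a single bond. No bond forms between atoms that were apart.

B: Every bond of the ring changes, then. What is the step called?

A: The step drawn here, read from left to right, is a four-electron ring opening of a 1-azetine.

B: What sits on the atoms involved?

A: The drawn ring has four atoms. C8 carries one hydrogen and the phenoxy group, bound through its oxygen, and it is a stereocentre in the reactant. C3 carries one hydrogen, C5 is a methylene end, and N1 carries no hydrogen. The phenoxy group therefore stands on one end of the breaking bond, and the other end is joined to nitrogen.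

B: Then the open questions. Does C8-C5 give way by itself, with the double bonds rearranging in a separate stage, or do all four changes run as one event? How stretched is C8-C5 at the saddle point? Do its two ends take up charge?

A: Start with the path. Along the path the bonds change in one stage.

B: And the length of the breaking bond?

A: The optimised structures have C8-C5 at 1.56 Å at the reactant end of the path and C8-C5 at 2.11 Å at the transition state.

B: How far along is that in terms of bonding?

A: For that measure, the charges are IAO charges and the bond orders are of Wiberg's kind, in the IAO basis, at B3LYP-D3(BJ)/def2-SVP. C8-C5 has covered 47% of the way to its product bond order at the transition state, with a C8-C5 bond order of 0.55.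

B: And the other three bonds?

A: The same structure carries a C8-C3 bond order of 1.27, an N1-C5 bond order of 1.33 and a C3-N1 bond order of 1.62.

B: Where does that place the transition state between the two ends of the step?

A: The transition state is central.

B: Charge next. Do C8 and C5 take up charge as their bond stretches?

A: For C8 the calculation has a charge of 0.05 e on C8 at the reactant end of the path and a charge of 0.01 e on C8 at the transition state. For C5 it has a charge of -0.15 e on C5 at the reactant end of the path and a charge of -0.17 e on C5 at the transition state.

B: How high is the pass?

A: The convention comes in here: unless something else is named, an energy here is a free energy (low modes after Grimme, 1 atm) at M06-2X/def2-TZVP on geometries from B3LYP-D3(BJ)/def2-SVP in the gas phase, and a barrier is counted from the reactant at its lowest located minimum. The climb comes out as a barrier of 28.7 kcal/mol in free energy (low modes after Grimme, 1 atm) above the reactant at its lowest located minimum at M06-2X/def2-TZVP//B3LYP-D3(BJ)/def2-SVP in the gas phase.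

B: And where does the step end, at the open chain `C=N/C=C/Oc1ccccc1`?

A: The step ends with a reaction energy of -9.8 kcal/mol in free energy (low modes after Grimme, 1 atm) between the separate, relaxed molecules of the two sides at M06-2X/def2-TZVP//B3LYP-D3(BJ)/def2-SVP in the gas phase.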